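The structures as drawn, `c1(c(-n2c(nc3c2[n:5]cc(c3)C(O)=O)C(F)(F)F)cc2c(C(CCC2(C)C)(C)C)c1)C.C=C[CH2:1][Br:9]>>C1(C)(C)CCC(C)(c2cc(c(-n3c4[n+:5]([CH2:1]C=C)cc(cc4nc3C(F)(F)F)C(=O)O)cc12)C)C.[Br-:9]`, place the methylene carbon C1 of the allyl bromide between the bromine Br9 and a vinyl group. In the substrate the ring nitrogen N5 bears no substituent. One ring neighbour of N5 is a carbon bearing hydrogen, and it stands next to the carbon with the carboxylic acid group. The other is a ring-fusion carbon bonded to the imidazole nitrogen that carries the aryl group. In the product N5 bears the allyl group and a formal positive charge, and bromide stands apart as an anion. Between the two sides, N5-C1 forms and C1-Br9 breaks.

What happens here is a substitution of halide by a pyridine-type ring nitrogen.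

How high is the barrier of this step, and which of the numbers that can be quoted for one saddle point is meant by that word? Throughout this discussion, barriers count from the isolated molecules, in gas-phase electronic energy, unless noted. Both energies and geometries were obtained with a neural network potential named OrbMol v2. On this convention this step has a barrier of 23.9 kcal/mol in electronic energy above the separated molecules. A single starting conformer stands behind the barrier.

What does the kind of energy do to that figure? Here the low modes are treated after Grimme: each vibration's entropy lies between that of a harmonic oscillator and that of a free rotor, the softer vibrations standing closer to the rotor, while zero-point energy and enthalpy stay harmonic. The barrier measured from the separate molecules goes up by 14.4 kcal/mol once free energy (low modes treated after Grimme, 1 atm and 298 K) takes the place of electronic energy. The same saddle point then stands at a barrier of 38.3 kcal/mol in free energy above the separated molecules.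

From where is the barrier counted, for two partners that meet? The electronic barrier is 9.5 kcal/mol higher from the complex of both partners than from the isolated molecules. The figure on that second zero is a barrier of 33.4 kcal/mol in electronic energy above the partners' complex. Its free-energy counterpart is a barrier of 34.1 kcal/mol in free energy above the two partners' complex. The potential aims to copy ωB97M-V in def2-TZVPD.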